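The question: what does the step `C[S@:1](=[O:4])[S:7][CH2:3]c1ccc(Cl)cc1>>C[S:1][OH:4].Clc1ccc([CH:3]=[S:7])cc1` do to its bonds, and what barrier does it carry? In the reactant `C[S@:1](=[O:4])[S:7][CH2:3]c1ccc(Cl)cc1`, S1 bears a methyl group, a double bond to O4 and a single bond to S7, and it is drawn with a defined configuration. S7 links S1 to the methylene carbon C3, which bears H3, a second hydrogen and a para-chlorophenyl group. The step drawn here, read from left to right, is a syn elimination of a thiosulfinate over five centres, giving a thiocarbonyl compound and a sulfenic acid. H3 passes from carbon to oxygen: the H3-C3 bond breaks and the H3-O4 bond forms. The S7-S1 bond also breaks, and this divides the molecule into two products. At the saddle point the reacting atoms C3, S7, S1, O4 and H3 form a ring of five atoms. In the sulfenic acid `C[S:1][OH:4]`, the S1-O4 bond drops to a single bond, and O4 now bears the former H3. In the thiocarbonyl compound `[S:7]=[CH:3]c1ccc(Cl)cc1`, the C3-S7 bond rises to a double bond, and C3 now bears one hydrogen beside its aryl group. Counted from the reactant at its lowest located minimum: electronic energies, gas phase, geometries from B3LYP-D3(BJ)/def2-SVP throughout. This step's barrier reads 13.3 kcal/mol at B3LYP/def2-SVP and 15.2 kcal/mol at B3LYP-D3(BJ)/def2-SVP, a move by +1.9 kcal/mol. Of its class 96 steps are computed alike: for them that move has a median of +0.7 kcal/mol, and eight of ten lie between +0.1 kcal/mol and +1.9 kcal/mol: this step lies at the upper edge of that span. The allowance is larger than the size of the class's median move, +0.7 kcal/mol, and carries more weight; the class's median added to the barrier at B3LYP/def2-SVP estimates the barrier at B3LYP-D3(BJ)/def2-SVP for a next step computed alike, 1.2 kcal/mol being the allowance: among the steps counted the allowance covered eight of ten or more. The bare distance between this step's two barriers is 1.9 kcal/mol; counting the median in, the sum is 14.0 kcal/mol, the distance 1.2 kcal/mol: within the allowance. This step is one of the 96 steps counted. A basis as small as def2-SVP describes oxidised sulfur poorly. With the geometries unchanged, a better level, ωB97M-V/def2-TZVP, gives this step a barrier of 26.1 kcal/mol.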